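Look at what sits around the reacting atoms in `CC[O-:1].C[N+:8](C)(C)[CH3:9]>>CC[O:1][CH3:9].C[N:8](C)C`. O1 carries an ethyl group and a formal negative charge. N8 carries three methyl groups besides C9, and it bears a formal positive charge. C9 itself is a methyl carbon, bonded to three hydrogens and to N8. Partner A is `CC[O-:1]`, which bears O1, and partner B is `C[N+:8](C)(C)[CH3:9]`, which bears N8 and C9. As drawn, from left to right, this step is a bimolecular nucleophilic substitution at an onium salt by an anion.

Which bonds have to change? You need exactly two: O1-C9 forms and C9-N8 breaks. On the product side O1 carries the ethyl group and the methyl carbon, N8 keeps three methyl groups, and both formal charges are gone.

What would you expect from the structures alone? A blind forecast gives us something to think with. The forecaster reasoned that the oppositely charged partners would sit in a strongly stabilized complex. It reasoned that the barrier from that complex would include the cost of neutralizing the anion and the cation along the path. It thought the bond to the quaternary nitrogen would be fairly robust. The forecaster concluded with a firm figure for that barrier. The forecaster expected C9-N8 to be stretched well beyond its normal length at the transition state. It expected O1-C9 to be still long there because a small and hard oxygen would be approaching a partially positive carbon. The forecaster judged that the breaking bond would stand slightly further along than the forming bond. It reasoned that the nitrogen lone pair would reclaim its electrons, and that the positive charge would drive the separation.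

Now to the transition state itself. Keep two reference lengths in mind: the calculation has C9-N8 at 1.50 Å at the reactant end of the path and O1-C9 at 1.42 Å at the product end of the path. Set beside them, the optimised structure has lengths of 2.00 Å for O1-C9 and 1.92 Å for C9-N8 at the transition state. On the forming bond, the forecast of 2.05 Å for O1-C9 proved 0.05 Å too long, which counts as a hit. The forecast of 2.05 Å for C9-N8 proved 0.13 Å too long, which counts as a hit.

How far has each bond come? The bond orders are of Wiberg's kind, in the IAO basis and the charges are IAO charges, at B3LYP-D3(BJ)/ma-def2-SVP (with p functions on hydrogen). You read off an O1-C9 bond order of 0.39 at the transition state and a C9-N8 bond order of 0.50. O1-C9 has made 38% of its change in bond order, and C9-N8 has made 47% of its change in bond order. The blind forecast that C9-N8 would be further along than O1-C9 at the transition state has the numbers leaning in its favour: they put C9-N8 ahead, though not by enough on every measure for a firm call.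

Where on the path does that place the structure? On average the two forming and breaking bonds stand at 42% of their change in bond order at the transition state, and the saddle point is central. How many stages does the path have? Along the path the bonds change in one stage. Which way has charge moved between the partners by this point? Partner A has given up 0.31 e of charge at the transition state, and partner B has taken up 0.31 e of charge at the transition state.

Now you are ready for the height of the climb. Unless the sentence names something else, read every energy as electronic energy at ωB97M-V/def2-TZVP on geometries from B3LYP-D3(BJ)/ma-def2-SVP (with p functions on hydrogen) in a conductor-like polarizable continuum model of acetonitrile and every barrier as measured from the complex of the two partners; the geometries were optimised in that medium too. How high, then? The calculation gives a barrier of 23.0 kcal/mol at ωB97M-V/def2-TZVP//B3LYP-D3(BJ)/ma-def2-SVP (with p functions on hydrogen) in a conductor-like polarizable continuum model of acetonitrile, in electronic energy, above the complex of the two partners. The blind forecast of 23.0 kcal/mol for the barrier in electronic energy above the complex of the two partners at ωB97M-V/def2-TZVP//B3LYP-D3(BJ)/ma-def2-SVP (with p functions on hydrogen) in a conductor-like polarizable continuum model of acetonitrile proved exactly right, which counts as a hit.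

What does it cost to bend each partner into its shape, and what comes back from their contact? The 0.2 kcal/mol of electronic energy to distort partner A, the 28.4 kcal/mol of electronic energy to distort partner B and the electronic interaction energy of -14.5 kcal/mol between them add up to the barrier of 14.1 kcal/mol in electronic energy above the separated molecules at B3LYP-D3(BJ)/ma-def2-SVP (with p functions on hydrogen) in a conductor-like polarizable continuum model of acetonitrile.

Where does the step end? The calculation reports a reaction energy of -18.3 kcal/mol at ωB97M-V/def2-TZVP//B3LYP-D3(BJ)/ma-def2-SVP (with p functions on hydrogen) in a conductor-like polarizable continuum model of acetonitrile, in electronic energy, between the minima at the two ends of the path.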